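`C=CC[N+:6](=[CH2:9])[O-:1].C1CC1[CH:5]=[CH2:3]>>C=CC[N:6]1[CH2:9][C@H:5](C2CC2)[CH2:3][O:1]1`

`C=CC[N+:6](=[CH2:9])[O-:1].FC(F)(F)C(F)(F)[CH:5]=[CH2:3]>>C=CC[N:6]1[CH2:9][C@@H:5](C(F)(F)C(F)(F)F)[CH2:3][O:1]1`

The pair shown is made of two reactions of a single class: from left to right as drawn, a 1,3-dipolar cycloaddition of a nitrone to an alkene each time.

The cyclopropyl member and the pentafluoroethyl member start from the same nitrone: an allyl group on N6, a methylene carbon C9 double-bonded to N6, and O1 on N6, with a formal positive charge on N6 and a formal negative charge on O1. The partner on the left-hand side of each reaction is an alkene with a terminal methylene carbon C3 double-bonded to C5, and C5 bears the group. Each left-hand side thus holds two separate molecules. Each right-hand side holds one molecule, built on a five-membered ring that runs N6, C9, C5, C3, O1 and closes back to N6. In both reactions, two bonds form: C9-C5 and O1-C3. C9-N6 drops to a single bond, C5-C3 drops to a single bond, and the right-hand side carries no formal charges. The group that is changed stands on C5. In the cyclopropyl member it is a three-membered carbon ring joined to C5 through one of its ring atoms. In the pentafluoroethyl member it is joined to C5 through a carbon bearing two fluorines, and that carbon carries a trifluoromethyl group. C5 is an atom whose bonds change, and the group sits directly on it on both sides: on the left-hand side C5 is an alkene carbon, and on the right-hand side it is a ring carbon bonded to C9 and C3.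

The four numbers rest on the structures optimised in the gas phase; either member's reaction energy is a difference between the separate, relaxed molecules of the two sides: right-hand side less left-hand side; lower means further towards the negative; at 1.0 kcal/mol or less apart, two reaction energies are too close to call; the level B3LYP-D3(BJ)/def2-SVP and electronic energy are common to the four reaction energies.

The cyclopropyl member has a reaction energy of -29.3 kcal/mol in the gas phase, the pentafluoroethyl member one of -34.4 kcal/mol; the difference comes to 5.1 kcal/mol, and the lower value belongs to the pentafluoroethyl member.

The reaction energies in a conductor-like polarizable continuum model of toluene are -27.6 kcal/mol (the cyclopropyl member) and -32.9 kcal/mol (the pentafluoroethyl member); the pentafluoroethyl member's reaction energy is the lower of the two, by 5.3 kcal/mol.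

On paper, the pentafluoroethyl member's reaction forwards and the cyclopropyl member's backwards add up to an exchange, whose energy is the pentafluoroethyl member's reaction energy less the cyclopropyl member's.

As the medium changes, the cyclopropyl member's reaction energy shifts by +1.7 kcal/mol, the pentafluoroethyl member's by +1.5 kcal/mol; the difference between the two changes by 0.2 kcal/mol, from -5.1 kcal/mol to -5.3 kcal/mol.

Within the class (286 counted pairs from 353 reactions), 0.4 kcal/mol is the median size of a difference's change, 2.1 kcal/mol that of a reaction energy's shift; in eight pairs out of ten the change is 0.7 kcal/mol or less; a lower member is named in the gas phase in 195 pairs; in the conductor-like model of toluene that member stays lower in 176, gives way in none, and the call is too close in 19; that count includes this pair.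

If a further pair from the class is to be judged, the difference in the gas phase is kept as the estimate in the conductor-like model of toluene, with 0.7 kcal/mol either way covering eight cases out of ten; of the 195 ranked pairs the ranking survives in 176; for a single reaction energy the median shift is 2.1 kcal/mol, two times the difference's 0.4 kcal/mol or more; the counts compare one setting with the other and give no verdict on the continuum model.

For this pair the rule is off by 0.2 kcal/mol, a miss within the 0.7 kcal/mol that covers eight pairs in ten; the pentafluoroethyl member stays the lower member, in the gas phase and in the conductor-like model of toluene.

How often such an estimate holds was counted on some computed cases of the class; for further cases it may hold less often.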